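`[H]/N=[CH:3]/[NH:1]O`

The starting molecule is a short open chain of four heavy atoms: nitrogen, carbon, nitrogen, oxygen. The carbon, C3, bears one hydrogen, H3, and a double bond to a nitrogen that has a hydrogen of its own. Its other neighbour, N1, bears one hydrogen, H1, and a hydroxyl group, and a single bond joins N1 to C3. Neither atom carries a formal charge, and the two hydrogens of interest sit on directly bonded atoms. The step as drawn is `[H]/N=[CH:3]/[NH:1]O>>[H][H].N=[C:3]=[N:1]O`. By its class are meant the steps of two public data sets, computed anew, that share its pattern of bonds formed, broken and changed in order between the same elements.

One molecule goes in, with no partner and no added reagent, and two come out. The hydrogens that leave are H3 from the carbon and H1 from the neighbouring nitrogen. C3-H3 breaks and N1-H1 breaks in the same step, and H1-H3 forms. N1-C3 rises to a double bond. At the saddle point the reacting atoms H1, N1, C3 and H3 form a ring of four atoms. The rest of the chain stays as drawn: the hydroxyl group remains on N1, and the end nitrogen keeps its hydrogen and its double bond to the carbon. What comes off is `[H][H]`, a hydrogen molecule. What remains is `N=[C:3]=[N:1]O`, in which C3 bears no hydrogen and has a double bond on each side, and N1 bears the hydroxyl group and no hydrogen.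

Both barriers are electronic energies in the gas phase, counted from the minimum at the reactant end of the path, on geometries from B3LYP-D3(BJ)/def2-SVP. 92.9 kcal/mol at M06-2X/def2-TZVP, 91.6 kcal/mol at ωB97M-V/def2-TZVP: this step's barrier moves by -1.3 kcal/mol between the two. The 52 steps of its class computed alike show -1.1 kcal/mol in the median for that change, eight of ten between -1.6 kcal/mol and -0.6 kcal/mol: this step lies inside that span. A next step of this class computed alike: its barrier at M06-2X/def2-TZVP plus the class's median, give or take 0.5 kcal/mol, is what to expect at ωB97M-V/def2-TZVP: it held in eight of ten or more of these steps. This step's own sum, 91.8 kcal/mol, misses its barrier at ωB97M-V/def2-TZVP by 0.2 kcal/mol: within the allowance; without the median added the miss is 1.3 kcal/mol; this step is one of the 52 steps counted.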